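`COC(=O)[C:6](=[CH2:5])[C:1](C(=O)OC)=[N+:8]=[N-:7]`

The bonds at stake are C5-N7, C6-C1, C5-C6 and N8-N7, in the reaction as drawn: `COC(=O)[C:6](=[CH2:5])[C:1](C(=O)OC)=[N+:8]=[N-:7]>>COC(=O)[C:6]1=[C:1](C(=O)OC)[N:8]=[N:7][CH2:5]1`. As drawn, from left to right, this step is a 1,5-electrocyclisation of a vinyldiazo compound to a 3H-pyrazole.

What is the starting molecule? It is `[CH2:5]=[C:6](C(=O)OC)[C:1](=[N+:8]=[N-:7])C(=O)OC`, an open chain of five atoms with groups on it. The chain runs C5, C6, C1, N8, N7. C5 is a methylene end, joined to C6 by a double bond. C6 is joined to C1 by a single bond. C1 carries the diazo unit, in which N8 is drawn with a formal positive charge and N7, the terminal nitrogen, with a formal negative charge.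

What does the chain carry at these atoms? C6 bears a methyl ester group. C1 bears a second methyl ester group. The carbonyl carbon of each ester stands directly on the chain. C5 bears two hydrogens, and N8 and N7 bear no substituent at all. The two inner carbons of the chain are therefore both substituted, while the two ends of the chain, C5 and N7, are the unsubstituted atoms.

What is the product? It is `COC(=O)[C:6]1=[C:1](C(=O)OC)[N:8]=[N:7][CH2:5]1`, which holds a five-membered ring of three carbons and two nitrogens. The ring runs C6, C1, N8, N7, C5 and back to C6. C5 is now a ring methylene standing between N7 and C6. Neither nitrogen carries a formal charge in this structure.

Which bonds change between these two structures? C5-N7 forms. It is the one new bond, and it joins the two ends of the chain, so a ring closes. C6-C1 rises to a double bond. C5-C6 drops to a single bond, and so does C1-N8. N8-N7 is drawn as a double bond on both sides of the arrow.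

Does anything leave? Reactant and product hold the same atoms, and as drawn this step breaks no bond. What stays in place are the substituents. Both ester groups remain on their carbons, and in the product these two carbons, C6 and C1, are the ends of the ring's carbon-carbon double bond.

At B3LYP-D3(BJ)/def2-SVP in the gas phase: electronic energies, counted from the minimum at the reactant end of the path; a bond's progress is the share made of its change in Wiberg bond order between the path's two ends. The step has a barrier of 29.0 kcal/mol and a reaction energy of +0.2 kcal/mol. At the saddle point C5-N7 measures 2.15 Å (bond order 0.46).

At the saddle point the forming bond has come 43% of its way; its class, 58 steps computed alike, has a median of 41%, with eight of ten from 38% to 43%: this step lies at the upper edge of that span, within a point of its end. Cut in two at their median reaction energy, -2.4 kcal/mol, these steps part so: the half with the lower reaction energies has its saddle points at a median of 40%, the other half at 42%: in this class the bonds have come less far at the saddle points of the steps with the lower reaction energies; this step is of the half with the higher reaction energies. Beside two other classes computed alike, from the most downhill on, each with its median reaction energy and the median of how far the bonds have come at its saddle points: 78 steps of the kind a Diels-Alder reaction with an alkyne as the dienophile: -54.9 kcal/mol, 29%; 37 steps of the kind a transfer of two hydrogens from formic acid to an imine, drawn as one step: -17.3 kcal/mol, 50%; this step's own class, 58 steps: -2.4 kcal/mol, 41%. In this step's class the bonds have come within 3 points of the class's median in eight of ten or more of the steps: so much to allow for on a next step of the class; less far the lower that next step's reaction energy. B3LYP-D3(BJ)/def2-SVP puts this step's reaction energy too high: on the same geometries ωB97M-V/def2-TZVP gives -6.6 kcal/mol. In electronic energy the step is therefore downhill, not uphill. At ωB97M-V/def2-TZVP the median reaction energy for this step's class would be about -9 kcal/mol in place of -2.4 kcal/mol.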